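Start with what stands around the single bond joining the two ring systems in this compound, a nitrobenzene carrying a fused bicycle with a side chain: `c12n(cc(C)s2)[c:8](/[CH:10]=[N:1]/N=C(N)N)[c:2](-[c:4]2[cH:5]c(OC)c(c[c:6]2[O:3]C)[N+]([O-])=O)[n:7]1`. Next to the axis, C8 bears an alkene or imine carbon, N7 is bare, C6 bears a methoxy group and C5 bears a hydrogen. Energies and geometries come from OrbMol v2, which is a neural network potential. Keep the labels in view, as the walk below leans on them. On the benzene side, C6 holds its methoxy group through O3, and the ring also carries a second methoxy group and a nitro group, both set away from C4. On the other side, C2 belongs to an imidazole ring fused to a thiazole ring, and that thiazole ring carries a methyl group well away from the link. The chain on C8 runs from C10 through a double bond to N1, then on through a second nitrogen to a carbon holding two amino groups. The motion is the passage of two linked aromatic rings through a common plane.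

The drawing leaves several things open. How far do the two ring planes swing on the way through? Which atoms come face to face at the pass, and how tight do those contacts get? Does the link itself stretch? Does the chain on C8 stay put? What does the pass cost, and where does the step end?

Take the ring planes first. The angle between the two ring planes moves from about 60° through 6° in the transition state to about 45°. Now the neighbours. At the saddle point C6 faces N7 and C5 faces C8. At the transition state the torsion angle C6-C4-C2-C8 comes to 172°. At the transition state, where C6 meets N7, O3···N7 is down to 2.63 Å. At the saddle point, where C5 meets C8, H5···N1 is down to 2.19 Å. Then the link. C4-C2 comes to 1.48 Å in the transition structure, against 1.48 Å in the first minimum and 1.47 Å in the second minimum. Then the chain. The group joined through C8-C10 turns as well.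

Now the energies. Gas-phase electronic energy is meant, counted from the starting form. The path crosses a saddle point 7.2 kcal/mol above the start. The path was traced from one initial conformer. The step ends 4.5 kcal/mol above its start. The second minimum faces a return barrier of 2.7 kcal/mol. The potential approximates ωB97M-V in def2-TZVPD. Everything above belongs to the one pass walked through here. A second flat form, C6 beside C8, was left out.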